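What could the forecaster see, and what not? It could see two drawn structures, the reactant `O[N:9]([O:6][NH2:7])[CH3:8]` and the product `O[N:9]([O:6][CH3:8])[NH2:7]`, along with the bonds that change between them. It could see no distance, no bond order and no energy. Whatever it said about the saddle point had to be reasoned from the drawings alone.

The drawings themselves say this much. In the reactant N9 bears a hydroxyl group, the methyl carbon C8 and the oxygen O6, and O6 bears the amino nitrogen N7. In the product the methyl group sits on O6 and the amino group on N9. Between the two pictures N9-N7 forms and C8-O6 forms, while C8-N9 breaks and N7-O6 breaks. The bond between N9 and O6 is drawn on both sides. The reacting atoms N9, O6, N7 and C8 make a ring of four atoms at the transition state.

How did the reasoning go from there? The forecaster reasoned that four bonds changing at once in a doubly bridged arrangement with no pi system to help should be very costly. It thought that a saturated carbon shifting between neighbouring atoms would cost more than a hydrogen or a heteroatom. The forecaster judged that the bond between the amino nitrogen and the oxygen would be weak and could stretch cheaply, and it expected that bond to be stretched well beyond a normal single-bond length at the saddle point. The methyl carbon was expected to hang between its old and its new partner at long distances. The forecaster argued that the exchange of weaker bonds for stronger ones should release energy, and that this would speak against a late transition state. It reasoned that the methyl group would have to be substantially detached before rebinding, and it concluded that the position should be central. For the barrier, the forecaster assumed a high range for methyl shifts of this kind, and it thought that the weak bond and the energy release would pull the figure down somewhat.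

What has to be known before any number can be weighed is where the numbers come from.

The RGD1 data set gives the saddle point and the energies: electronic energies at B3LYP-D3/TZVP in the gas phase, each side as the set optimised it. Ours, on the set's geometries, are the bond orders (Wiberg, IAO basis) and the IAO charges, at B3LYP-D3(BJ)/def2-SVP. The set assigned the saddle point to this reaction with a trained classifier, and it reports no path followed from it at a DFT level.

Which distance should be asked about at the outset of the check? The weak bond is a fair choice, and the optimised saddle point has N7-O6 at 1.52 Å at the transition state. On that distance, the forecast of 2.05 Å for N7-O6 is 0.53 Å longer than the calculated value. What of the methyl carbon and its new partner? The same structure shows C8-O6 at 2.43 Å. The forecast of 2.00 Å for C8-O6 is 0.43 Å shorter than the calculated value.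

Distances alone do not say how much bonding has changed, and the bond orders speak to that. For the two breaking bonds, the bond order of C8-N9 at the transition state, 1.00, is larger than that of N7-O6, 0.91. For the two forming bonds, the bond order of C8-O6 at the transition state, 0.03, is smaller than that of N9-N7, 0.09. How far has the whole set come? In shares of change, the four forming and breaking bonds have made 4% of their change in bond order on average at the transition state. As to where the saddle point stands between the two sides, the blind forecast that the transition state would be central does not hold: this is an early transition state.

How do the two sides compare in energy? The calculation finds a reaction energy that comes to -13.2 kcal/mol. The way back has a 33.1 kcal/mol reverse barrier above the product. How high, finally, is the forward climb? The data set's energies yield a barrier above the reactant that comes to 19.9 kcal/mol. Against that figure, the blind forecast of 70.0 kcal/mol for the barrier lies 50.1 kcal/mol over the calculated value.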